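How high is the barrier when the saturated ring in this compound moves? It is worth a look before we draw further analogues. Here is the molecule: `[CH2:3]1[CH2:2][C@H:7]([CH2:9][CH2:4][C@@H:8]1[c:6]1n2ccnc(c2c(n1)-c1ccc2c(nc(-c3ccccc3)cc2)c1F)N)[C:1](=O)[NH:5]C`.

What happens here is a cyclohexane ring leaving its chair. Every bond stays in place, and start and end are drawn alike. Both energies and geometries rest on OrbMol v2, which is a neural network potential.

Follow the ring on the drawing and its bonds run C7-C2, C2-C3, C3-C8, C8-C4, C4-C9 and C9-C7, with C7 and C8 facing each other across it. C2, C3, C4 and C9 are plain methylene carbons that carry only hydrogen. On C7 sits C1, the carbonyl carbon of an amide, and its nitrogen, N5, carries a methyl group. On C8 sits C6, a carbon of the imidazole ring in a fused imidazopyrazine. That fused system has an amino group on its pyrazine ring and, on its imidazole ring, a fluorinated quinoline bearing a phenyl ring. The amide and this large aromatic block ride along as the ring moves.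

The drawing gives the stereo marks at C7 and C8 and leaves the ring's shape open. Where do C1 and C6 stand at the start? What form does the ring reach? Does the amide arm stay put on the way? How deep is the pucker at each point? Where does the step end?

In the chair, C1 on C7 is equatorial and C6 on C8 is equatorial. From the chair the ring passes to a boat-like form. C1-C7 turns as well on the way. The potential imitates ωB97M-V in def2-TZVPD. The total pucker of the ring reads 0.58 Å at the saddle, against 0.57 Å in the chair and 0.75 Å in the boat-like form. Now the energies.

Gas-phase electronic energy is meant, counted from the first minimum, save where noted. The ring crosses a saddle point 9.4 kcal/mol above the start in electronic energy, and the same crossing carries a barrier of 9.6 kcal/mol in free energy at 298 K, low modes treated after Grimme. One starting conformer underlies the barrier. The step ends 5.4 kcal/mol above its start in electronic energy. In free energy at 298 K, the end minus the start is 5.6 kcal/mol. From its end point the ring faces a barrier of 4.0 kcal/mol in electronic energy for the way back. The step stops short of the inverted chair, which was not calculated.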